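`C[C:4](C)=[CH:6][CH:3](N)[NH:7]C`

Notes to self: N7-C4 has to be made and C3-N7 has to be broken in `C[C:4](C)=[CH:6][CH:3](N)[NH:7]C>>C[C:4](C)(/[CH:6]=[CH:3]\N)[NH:7]C`. The class of this step gathers steps that start from one molecule, drawn from two public data sets and recomputed at one level, in each of which, as here, a carbon-nitrogen bond forms, a carbon-nitrogen bond breaks, a carbon-carbon single bond becomes a double bond and a carbon-carbon double bond becomes a single bond. In the steps of one class the same bonds change and the same ones share an atom; the members have at most 9 non-hydrogen atoms. The reactant is an aminal on an open chain: C3 carries one hydrogen, a free amino group and N7, and N7 carries a methyl group and one hydrogen. C3 is singly bonded to C6, which carries one hydrogen, and C6 is doubly bonded to C4, which carries two methyl groups. Nothing in the reactant is a ring, and it has no formal charge. C3-N7 breaks and N7-C4 forms, and those two bonds lie at opposite ends of the three-carbon stretch C3, C6, C4. C4-C6 drops to a single bond and C3-C6 rises to a double bond. At the saddle point the reacting atoms N7, C3, C6 and C4 form a ring of four atoms. The product is an enamine: C4 now bears two methyl groups, N7 and C6, with no hydrogen, C3 bears one hydrogen and the amino group, and the new C3-C6 double bond is drawn with C4 and the amino group cis. The two barriers are taken from the minimum at the reactant end of the path; one level serves throughout, B3LYP-D3(BJ)/def2-SVP in the gas phase, for geometries and harmonic frequencies too; in this class one molecule passes through the saddle point. The zero-point energy is the vibrational energy left at absolute zero; the saddle point's share less the starting point's is added to the electronic barrier. For this step the calculation gives 67.5 kcal/mol in electronic energy and 65.3 kcal/mol with zero-point energy: its correction is -2.2 kcal/mol. Counted over 165 of the class's steps, the correction has a median of -1.8 kcal/mol; the middle four fifths reach from -2.9 kcal/mol to -1.1 kcal/mol; the step told here lies inside that range. With 1.8 kcal/mol taken off, the electronic barrier met the barrier with zero-point energy within 1.1 kcal/mol in at least four of five counted steps; the same serves for a further step of the class. Applied here the rule yields 65.7 kcal/mol, the calculation 65.3 kcal/mol; that leaves 0.4 kcal/mol, which is inside the margin.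

How often such an estimate holds was counted on some computed cases of the class; for further cases it may hold less often.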